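`CS[C:8](=[S:9])[O:1][c:4]1ccc(-c2ccccc2)cc1`

The bond to make is C4-S9 and the bond to break is C4-O1, in the reaction `CS[C:8](=[S:9])[O:1][c:4]1ccc(-c2ccccc2)cc1>>CS[C:8]([S:9][c:4]1ccc(-c2ccccc2)cc1)=[O:1]`. The step drawn here, read from left to right, is a 1,3 shift of an aryl group from oxygen to sulfur in O-aryl thiono compounds. The reactant is a dithiocarbonate with C8 at its centre. C8 carries three neighbours: S9 through a double bond, O1 through a single bond, and the sulfur of a methylthio group. In the reactant, S9 has C8 as its one neighbour. O1 has two neighbours, C8 and C4, and forms the bridge between the dithiocarbonate group and the aromatic part. C4 is a carbon of a six-membered benzene ring, and its two ring neighbours each carry a hydrogen. That ring has one further substituent, on the ring carbon opposite C4: a phenyl ring with no substituent of its own. The aromatic part is therefore a biphenyl unit joined through C4. Neither structure carries a formal charge. In the product, C4 bears S9 in place of O1. O1-C8 rises to a double bond and C8-S9 drops to a single bond. O1 is now a carbonyl oxygen with C8 as its one neighbour, and S9 is the new bridge, with C8 and C4 as its two neighbours. Geometries from B3LYP-D3(BJ)/def2-SVP; on them electronic energies in the gas phase, barriers from the reactant at its lowest located minimum. -0.3 kcal/mol: by so much this step's barrier moves from B3LYP/def2-SVP, 40.6 kcal/mol, to B3LYP-D3(BJ)/def2-SVP, 40.3 kcal/mol. In its class the 253 steps computed alike have a median move of -0.2 kcal/mol; eight of ten are found in the span from -0.5 kcal/mol to +0.3 kcal/mol: this step lies inside that span. In the median the class hardly moves, by -0.2 kcal/mol: what matters is the allowance; the class's median added to the barrier at B3LYP/def2-SVP estimates the barrier at B3LYP-D3(BJ)/def2-SVP for a next step computed alike, 0.5 kcal/mol being the allowance: in eight of ten cases or more a counted step stayed within the allowance. If nothing is added, this step's barrier at B3LYP/def2-SVP is 0.3 kcal/mol off the one at B3LYP-D3(BJ)/def2-SVP; with the median added the sum reads 40.4 kcal/mol and misses by 0.1 kcal/mol: within the allowance. This step belongs to the 253 steps counted.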